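In `O=C1CC[N+:2](=[CH2:1])[N-:6]1` the methylene carbon C1 is double-bonded to N2, which bears the formal positive charge, and N2 is bonded to N6, which bears the formal negative charge and is bonded to the ring carbonyl carbon. In `CO/[CH:5]=[CH:4]/C` the alkene carbon C5 carries a methoxy group and C4 carries a methyl group. The product as drawn is `CO[C@@H:5]1[CH2:1][N:2]2CCC(=O)[N:6]2[C@H:4]1C`. As drawn, from left to right, this step is a 1,3-dipolar cycloaddition of an azomethine imine to an alkene. C1-C5 and N6-C4 are the new bonds, C1-N2 drops to a single bond, and C5-C4 drops to a single bond. The saddle point on this path is endo, with the methyl group as the reference group.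

How high is the climb to that saddle point? What number belongs to it in each kind of energy, and what number at each level of theory? Unless something else is named, barriers are counted from the separated molecules and given in electronic energy, in the gas phase, at ωB97M-V/def2-TZVP//B3LYP-D3(BJ)/def2-SVP. For the electronic energy the calculation finds a 16.2 kcal/mol barrier in electronic energy above the separated molecules at ωB97M-V/def2-TZVP//B3LYP-D3(BJ)/def2-SVP in the gas phase.

Zero-point energy is the vibrational energy that a molecule keeps even in its lowest vibrational state. Including this term leads to a 17.6 kcal/mol barrier in electronic energy with zero-point energy above the separated molecules at ωB97M-V/def2-TZVP//B3LYP-D3(BJ)/def2-SVP in the gas phase. At B3LYP-D3(BJ)/def2-SVP in the gas phase, electronic energy with zero-point energy in place of electronic energy raises the barrier, counted from the separated molecules, by 1.4 kcal/mol. Enthalpy comes next, with a 16.9 kcal/mol barrier in enthalpy above the separated molecules at ωB97M-V/def2-TZVP//B3LYP-D3(BJ)/def2-SVP in the gas phase. At B3LYP-D3(BJ)/def2-SVP in the gas phase, enthalpy in place of electronic energy moves the barrier, counted from the separated molecules, by 0.7 kcal/mol: the two values count as about the same. In free energy the saddle point carries a 31.1 kcal/mol barrier in free energy (harmonic, 1 atm) above the separated molecules at ωB97M-V/def2-TZVP//B3LYP-D3(BJ)/def2-SVP in the gas phase. At B3LYP-D3(BJ)/def2-SVP in the gas phase, free energy (harmonic, 1 atm) in place of electronic energy raises the barrier, counted from the separated molecules, by 14.9 kcal/mol. The treatment of the low modes is the next setting, and it yields a 31.4 kcal/mol barrier in free energy (low modes after Grimme, 1 atm) above the separated molecules at ωB97M-V/def2-TZVP//B3LYP-D3(BJ)/def2-SVP in the gas phase. At B3LYP-D3(BJ)/def2-SVP in the gas phase, free energy (low modes after Grimme, 1 atm) in place of electronic energy raises the barrier, counted from the separated molecules, by 15.2 kcal/mol. The standard state is the last setting in this series. With the harmonic treatment, the other standard state gives a 29.2 kcal/mol barrier in free energy (harmonic, 1 M) above the separated molecules at ωB97M-V/def2-TZVP//B3LYP-D3(BJ)/def2-SVP in the gas phase. At B3LYP-D3(BJ)/def2-SVP in the gas phase, free energy (harmonic, 1 M) in place of electronic energy raises the barrier, counted from the separated molecules, by 13.0 kcal/mol. With the low modes treated as above, the same standard state gives a 29.5 kcal/mol barrier in free energy (low modes after Grimme, 1 M) above the separated molecules at ωB97M-V/def2-TZVP//B3LYP-D3(BJ)/def2-SVP in the gas phase. At B3LYP-D3(BJ)/def2-SVP in the gas phase, free energy (low modes after Grimme, 1 M) in place of electronic energy raises the barrier, counted from the separated molecules, by 13.3 kcal/mol.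

The kind of energy now stays fixed as electronic energy, and the level of theory is what varies. One set of structures, the saddle point and the minima on both sides as optimised at B3LYP-D3(BJ)/def2-SVP, gives a barrier in electronic energy above the separated molecules in the gas phase of 11.4 kcal/mol at B3LYP-D3(BJ)/def2-SVP, 10.7 kcal/mol at B3LYP-D3(BJ)/6-31G(d), 9.8 kcal/mol at PBE0-D3(BJ)/def2-SVP, 12.9 kcal/mol at ωB97X-D/def2-SVP and 16.2 kcal/mol at ωB97M-V/def2-TZVP. Each of these values can be set against the value at the level of the geometries themselves. From B3LYP-D3(BJ)/def2-SVP to B3LYP-D3(BJ)/6-31G(d)//B3LYP-D3(BJ)/def2-SVP the barrier, counted from the separated molecules, moves by 0.7 kcal/mol: the two values count as about the same; both barriers are in electronic energy in the gas phase. From B3LYP-D3(BJ)/def2-SVP to PBE0-D3(BJ)/def2-SVP//B3LYP-D3(BJ)/def2-SVP the barrier, counted from the separated molecules, falls by 1.6 kcal/mol; both barriers are in electronic energy in the gas phase. From B3LYP-D3(BJ)/def2-SVP to ωB97X-D/def2-SVP//B3LYP-D3(BJ)/def2-SVP the barrier, counted from the separated molecules, rises by 1.5 kcal/mol; both barriers are in electronic energy in the gas phase.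

Where does the step lead? The step has a reaction energy that comes to -29.3 kcal/mol in electronic energy between the minima at the two ends of the path at B3LYP-D3(BJ)/def2-SVP in the gas phase. The path has a reaction energy that comes to -33.8 kcal/mol in electronic energy between the minima at the two ends of the path at ωB97M-V/def2-TZVP//B3LYP-D3(BJ)/def2-SVP in the gas phase.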